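Start with what sits on the reacting atoms in `[CH:3]#[N+:9][NH-:8].C1C[C:6](=[O:1])CCO1>>C1C[C:6]2(CCO1)[NH:8][N:9]=[CH:3][O:1]2`: C3 carries one hydrogen and a triple bond to N9, N9 has the formal plus charge, N8 carries one hydrogen and the formal minus charge, and C6 is a carbonyl carbon with a methylene group on each side. The step drawn here, read from left to right, is a 1,3-dipolar cycloaddition of a nitrile imine to a carbonyl group. Left side, then: one molecule is the three-atom chain C3, N9, N8, with hydrogen as the only substituent at both ends. The other is a six-membered ring ketone; O1 is its carbonyl oxygen, and two methylene groups separate its ring oxygen from C6 in each direction. Right side: one molecule, a spiro compound in which C6 belongs to two rings, the six-membered ring of the ketone and a new five-membered ring of C6, N8, N9, C3 and O1. Two bonds are new, C3-O1 and N8-C6. None is gone outright, but O1-C6 drops to a single bond, and C3-N9 is drawn double on the product side. The product carries no formal charges. C6 now bears O1, N8 and its two methylene groups, and C3 bears O1, N9 and its hydrogen. N8 sits between C6 and N9 with its hydrogen. Electronic energies in the gas phase are used throughout; the geometries come from B3LYP-D3(BJ)/def2-SVP and stay the same at both levels; each reaction energy is taken between the separate, relaxed molecules of the two sides. This step's reaction energy reads -45.4 kcal/mol at B3LYP/def2-SVP and -50.9 kcal/mol at B3LYP-D3(BJ)/def2-SVP; the shift is -5.5 kcal/mol. Within the class, over 67 counted steps, shifts run from -8.0 kcal/mol to -4.3 kcal/mol in eight cases of ten, with a median of -6.0 kcal/mol; this step is among those counted and lies inside that span. On a further step of the class, the estimate of the reaction energy at B3LYP-D3(BJ)/def2-SVP is the value at B3LYP/def2-SVP less 6.0 kcal/mol, with a margin of 2.0 kcal/mol, that span's farthest reach from its median; such a margin covers the move from one level to the other and says nothing of the error left at the second. On this step: -45.4 kcal/mol less 6.0 kcal/mol gives -51.4 kcal/mol, where B3LYP-D3(BJ)/def2-SVP gives -50.9 kcal/mol; the difference, 0.5 kcal/mol, is inside the margin.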